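Problem. A hydroxylamino acid and one molecule of water give a single product: `C[N:3](O)[CH:2](C)[C:1](O)=[O:4].[OH2:7]>>C[N:3](O)[C:1](O)([OH:4])[CH:2](C)[OH:7]`. How high is the barrier of this step, and what kind of transition state does it have in terms of position between the two sides? The convention for the answer: the level is B3LYP-D3/TZVP in the gas phase and the energies are given in electronic energy, unless something else is named; a barrier is counted from the separate reactants, each as the data set optimised it on its own. The energies are the RGD1 data set's own, at B3LYP-D3/TZVP; the set assigned the saddle point to this reaction with a trained classifier and reports no path followed from it at a DFT level; bond orders and charges are ours, at B3LYP-D3(BJ)/def2-SVP on the data set's geometries.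

Solution. Read the structures. In the reactant `C[CH:2]([C:1](=[O:4])O)[N:3](C)O` the nitrogen N3 carries a methyl and a hydroxyl group and is bonded to C2, the carbon next to the acid carbon C1. In the product `C[CH:2]([OH:7])[C:1](O)([OH:4])[N:3](C)O` N3 is bonded to C1, and C2 holds a hydroxyl group whose oxygen is the water oxygen O7. So C2-N3 breaks and C1-N3 forms, C2-O7 forms, O7-H7 breaks and O4-H7 forms. C1-O4 drops to a single bond. The reacting atoms C1, C2, N3, O4, H7 and O7 close a ring of six atoms at the saddle point.

The questions are what such a shift costs and how the ring looks at the saddle point. The forecaster reasoned that so many bonds changing in one cyclic arrangement should be expensive. It reasoned that N3 would have to attack C1 while still partly held by C2, and that the carbonyl group would have to open with no strong nucleophile pushing. The forecaster judged that the product should offer no real gain in stability, so that it expected no help from that side. The forecaster thought the groups on N3 and the acceptor carbon could only soften the cost.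

For the climb the calculation gives a barrier of 53.3 kcal/mol in electronic energy at B3LYP-D3/TZVP in the gas phase (above the separate reactants, each as the data set optimised it on its own). On that figure, the blind forecast of 66.0 kcal/mol for the barrier in electronic energy at B3LYP-D3/TZVP in the gas phase (above the separate reactants, each as the data set optimised it on its own) came out 12.7 kcal/mol too high. Between the two sides the calculation gives a reaction energy of 7.7 kcal/mol in electronic energy at B3LYP-D3/TZVP in the gas phase (between the molecules of the two sides, each as the data set optimised it on its own). For the way back it gives a reverse barrier of 45.6 kcal/mol in electronic energy at B3LYP-D3/TZVP in the gas phase (above the product as the data set optimised it on its own).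

Next, the geometry. The forecaster pictured N3 bridging both carbons, so it expected C2-N3 to be stretched but still held. The forecaster thought the proton handover to O4 would be tied to the making of the carbon-oxygen bond, so it expected O4-H7 to be forming yet still long. The calculated saddle point has C1-N3 at 1.51 Å and O4-H7 at 1.81 Å and C2-O7 at 2.05 Å and O7-H7 at 1.00 Å and C2-N3 at 2.14 Å at the transition state. On the nitrogen's old bond, the forecast of 2.05 Å for C2-N3 came out 0.09 Å too short, which counts as a hit. On the proton's new bond, the forecast of 1.28 Å for O4-H7 came out 0.53 Å too short.

How far has each bond come? A word on the terms: by bond order is meant the Wiberg bond order in the IAO basis, by charge the IAO charge, at B3LYP-D3(BJ)/def2-SVP on the data set's geometries. For the nitrogen's two bonds, C1-N3 has made 83% of its change in bond order at the transition state, and C2-N3 has made 71% of its change in bond order. For the water oxygen's new bond, C2-O7 has made 35% of its change in bond order. For the proton, O7-H7 has made 18% of its change in bond order, and O4-H7 has made 15% of its change in bond order. Setting the nitrogen shift beside the proton, at the transition state, C2-N3 is further along than O7-H7. The carbonyl oxygen that waits for the proton carries -0.69 e on O4 at the transition state, and the calculation gives a C1-O4 bond order of 1.25. Over the whole ring, the several forming and breaking bonds have made 44% of their change in bond order on average, and the calculation gives a synchronicity of 0.63 at the transition state.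

In short: a barrier of 53.3 kcal/mol in electronic energy at B3LYP-D3/TZVP in the gas phase (above the separate reactants, each as the data set optimised it on its own); a central transition state.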